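In `[CH2:2]=[NH+:4][CH2-:7]` the three chain atoms carry hydrogens and nothing else: C2 and C7 are both methylene ends, and N4 between them holds one hydrogen. This molecule is neutral overall but has two formal charges: the positive one sits on N4, which is double-bonded to C2, and the negative one sits on C7, which is singly bonded to N4. The partner `COC(=O)OC[C:6]#[CH:8]` is the methyl carbonate of propargyl alcohol. Its triple bond C8-C6 has a bare hydrogen on C8. C6 carries a methylene group, and the oxygen on that methylene leads to the carbonate group, which stands one carbon away from C6.

The two ends of the chain join the two ends of the triple bond: C2-C8 forms at the hydrogen-bearing end and C7-C6 forms at the substituted end. In the same step C2-N4 drops to a single bond and C8-C6 drops to a double bond. The product `COC(=O)OC[C:6]1=[CH:8][CH2:2][NH:4][CH2:7]1` holds a new five-membered ring of four carbons and one nitrogen. In it N4 is a neutral amine nitrogen, and C7 has lost its negative charge.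

The numbers of 39 reactions of our own computing, each, as drawn, a 1,3-dipolar cycloaddition of an azomethine ylide to an alkyne, stand together on a card (a summary in numbers, counted over reactions of one class) of this reaction's class; these reactions all pair an azomethine ylide with a terminal alkyne; of each the card counts the path that bonds the substituted carbon of the alkyne to an unsubstituted carbon end of the dipole; in all they have 7 to 11 non-hydrogen atoms. Measured from the separated molecules, every barrier here is an electronic energy at ωB97M-V/def2-TZVP//B3LYP-D3(BJ)/def2-SVP in the gas phase. With -0.1 kcal/mol as their median, eight of ten of the card's barriers fall between -2.4 kcal/mol and 1.9 kcal/mol. The card checks itself: one member is left out and estimated by the median of the rest, and so each in turn; the mean miss is 1.7 kcal/mol, and for 69% of the members the estimate comes within two kcal/mol. This reaction's own estimate, made without it, is -0.1 kcal/mol. This reaction's barrier from the calculation itself is -2.0 kcal/mol. The minus sign means that the saddle point lies below the separated molecules, which first bind to a complex. Of the card's barriers eight in ten fill a range, and this one lies inside it. The estimate is 1.9 kcal/mol too high; this miss is about as large as the card's mean error, 1.7 kcal/mol. The two forming bonds go by length on the card: the shorter of each reaction with the shorter ones, the longer with the longer; at the saddle point, for the shorter forming bond (C2-C8 here) eight of ten of the card's reactions have 2.39 Å to 2.53 Å, the card estimates 2.51 Å, and the calculation gives 2.52 Å; for the longer forming bond (C7-C6 here) eight of ten of the card's reactions have 2.51 Å to 2.66 Å, the card estimates 2.55 Å, and the calculation gives 2.58 Å.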